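Can you take me through this step, bond by bond, and tell me where it ends?

Gladly, and let us start with the drawing: `C1C[C:8](=[O+:1][O-:2])C1.COC(=O)CC[OH:4]>>COC(=O)CC[O:4][C:8]1([O:1][OH:2])CCC1`. Partner A is `[O-:2][O+:1]=[C:8]1CCC1`, which bears O1, O2 and C8, and partner B is `COC(=O)CC[OH:4]`, which bears O4 and H4. Partner A carries a four-membered carbon ring. C8 is the ring carbon that is flanked by two ring methylene groups and doubly bonded to O1. O1 bears the positive formal charge, and O2, bonded to O1, bears the negative one. In partner B, O4 is the hydroxyl oxygen, with H4 on it, at the end of a two-carbon chain whose other end carries the methyl ester group.

The step drawn here, read from left to right, is an addition of the O-H bond of a single water or alcohol molecule across a carbonyl oxide, computed in the gas phase.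

Reading across the arrow, C8-O4 forms, O2-H4 forms, O4-H4 breaks, and C8-O1 drops to a single bond. On the right, C8 stays in the ring and carries both O4 and O1, while the former H4 now sits on O2.

Now the questions. What do these bonds look like at the saddle point? The optimised structure has a single imaginary frequency of 465i cm-1 and shows C8-O4 at 2.00 Å and O2-H4 at 1.41 Å and O4-H4 at 1.10 Å at the transition state. For comparison, the path starts from O4-H4 measuring 1.00 Å at the reactant end of the path and ends with C8-O4 measuring 1.39 Å at the product end of the path and O2-H4 measuring 0.98 Å.

To follow the bonds in electronic terms, note that the charges are IAO charges and the bond orders are of Wiberg's kind, in the IAO basis, at B3LYP-D3(BJ)/def2-SVP. How far has each bond come? Here C8-O4 has made 33% of its change in bond order at the transition state, O2-H4 has made 24% of its change in bond order and O4-H4 has made 21% of its change in bond order. O2-H4 and O4-H4 are about equally far along at the transition state. Across all three, the three forming and breaking bonds have made 26% of their change in bond order on average at the transition state, and the saddle point is early. The path has a single stage.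

Which partner gives electrons? Partner B has given up 0.03 e of charge at the transition state, and partner A has taken up 0.03 e of charge at the transition state. On the orbital side, the gap from the HOMO of partner A to the LUMO of partner B at B3LYP-D3(BJ)/def2-SVP, 6.2 eV, is larger than the gap from the HOMO of partner B to the LUMO of partner A at B3LYP-D3(BJ)/def2-SVP, 5.5 eV.

What does it cost to bend each partner into shape? For the energies from here on, the level is ωB97M-V/def2-TZVP//B3LYP-D3(BJ)/def2-SVP in the gas phase, the energies are given in electronic energy and a barrier is counted from the separated molecules, unless something else is named. The electronic distortion energy of partner A at B3LYP-D3(BJ)/def2-SVP in the gas phase, 13.7 kcal/mol, and that of partner B, 14.4 kcal/mol, are about the same. Between the two bent partners, the calculation finds an electronic interaction energy of -39.6 kcal/mol between the two distorted partners at the transition state at B3LYP-D3(BJ)/def2-SVP in the gas phase.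

How high is the barrier, then? The computed value is a barrier of -7.0 kcal/mol at ωB97M-V/def2-TZVP//B3LYP-D3(BJ)/def2-SVP in the gas phase, in electronic energy, above the separated molecules. Beside it stands a barrier of 10.9 kcal/mol at ωB97M-V/def2-TZVP//B3LYP-D3(BJ)/def2-SVP in the gas phase, in electronic energy, above the complex of the two partners.

The separated molecules first bind to a complex that lies 17.9 kcal/mol below them; the saddle point lies above that complex and below the separated molecules: hence the minus sign.

And where does the step end? For the product, `COC(=O)CCOC1(OO)CCC1`, the calculation arrives at a -53.0 kcal/mol reaction energy at ωB97M-V/def2-TZVP//B3LYP-D3(BJ)/def2-SVP in the gas phase, in electronic energy, between the separate, relaxed molecules of the two sides.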